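How high is the barrier to turning each of these ring-to-ring bonds through the plane? A good answer begins with the drawing and reaches the energies last.

The first molecule is `O=[C:7](OC[C@@H]1CCCN(CCCc2ccccc2)C1)[c:4]1ccc[cH:2][c:3]1-[c:1]1[cH:5]ccc2cccc[c:6]21`, compound P: a benzene ring joined through C3-C1 to a naphthalene unit, with a benzoate ester at C4 whose alcohol side carries a piperidine ring and, on the nitrogen of that ring, a phenylpropyl chain. The second is `COC([c:19]1[nH][cH:17][c:18](-[c:13]2c3cc(Cl)ccc3[nH][cH:16]2)[c:9]1-[c:11]1[cH:10][nH]c2ccc(Cl)[cH:14][c:12]21)=[O:20]`, compound Q: a pyrrole ring joined through C9-C11 to a chloroindole, with a methyl ester at C19 and a second chloroindole at C18.

In each the step is a biaryl-type turn through the plane. At both axes the same pairing appears: a ring carrying an ester carbon meets a fused ring system. What differs is the ring pair and the remaining neighbour on the ester-bearing ring: compound P joins benzene to naphthalene, while compound Q joins pyrrole to indole and carries a further indole on the pyrrole. A neural network potential named OrbMol v2 supplied energies and structures.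

Compound P comes first, read neighbours before passage. Of the four atoms beside the axis of compound P, C2 bears a hydrogen, C4 bears an acyl carbon, C5 bears a hydrogen and C6 belongs to a fused ring. Going through the plane brings C4 of compound P past C5 and C2 past C6. The twist about C3-C1 of compound P is about 60° in the first minimum, 4° in the transition state and about 70° in the second minimum. In the labels, C7 is the ester carbon and H5 sits on the naphthalene at C5. Where C4 of compound P passes C5, C7···H5 closes to 2.11 Å in the transition structure. The group joined through C7-C4 of compound P turns as well. Values are gas-phase electronic energy, measured from the starting form. The computation finds a barrier of 21.7 kcal/mol for compound P. One starting conformer of each molecule was followed. The end minus the start of compound P is 0.2 kcal/mol, too little to call one the lower.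

Compound Q takes the same reading. Of the four atoms beside the axis of compound Q, C12 belongs to a fused ring, C10 bears a hydrogen, C19 bears an acyl carbon and C18 bears an aryl ring. Going through the plane brings C19 of compound Q past C10 and C18 past C12. The twist about C9-C11 of compound Q is about 45° in the first minimum, 2° in the transition state and about 45° in the second minimum. Here O20 is the carbonyl oxygen of the ester, and H10 sits on C10, beside the indole nitrogen. Where C19 of compound Q passes C10, O20···H10 closes to 1.91 Å at the saddle point. C13 is the attachment carbon of the second indole, and H14 sits on the benzene part of the first indole, on the carbon bonded to C12. At the saddle point, where C18 of compound Q meets C12, C13···H14 is down to 2.25 Å. A turn about C18-C13 of compound Q comes with the motion. The energies give a saddle point 9.9 kcal/mol above the start for compound Q and a barrier of 8.8 kcal/mol for the way back of compound Q. The end of compound Q lies 1.1 kcal/mol above the start.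

Setting the results side by side answers the question. From compound Q to compound P the barrier goes up by 11.8 kcal/mol. The ester of compound P ends in the piperidine arm, and the ester of compound Q ends in a methyl group. The molecules differ in more than the groups beside the axis. Both sets of numbers come from one method. The potential was trained to match ωB97M-V with def2-TZVPD. In each case the path runs from the first minimum over the transition state to the second minimum. A single saddle point was located per molecule, and more may exist.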